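Start at the reactant end of the path, with the two molecules as drawn. One is a carbonyl oxide built on a four-membered carbon ring, `C1C[C:7](=[O+:6][O-:5])C1`. The other is a thiol on a three-membered carbon ring that also bears a cyano group, `N#CC1([SH:8])CC1`. In the oxide, C7 is a ring carbon with a double bond to O6; O6 carries the formal plus charge and O5, bonded to O6 alone, the formal minus charge. In the thiol, S8 holds H8 and is bonded to the ring carbon that bears the cyano group.

Whole step as drawn: `C1C[C:7](=[O+:6][O-:5])C1.N#CC1([SH:8])CC1>>N#CC1([S:8][C:7]2([O:6][OH:5])CCC2)CC1`. The step drawn here, read from left to right, is an addition of the S-H bond of a single thiol molecule across a carbonyl oxide, computed in the gas phase. Now read the right-hand side against the left. S8 holds C7, the former H8 stands on O5, and O6 still links C7 to O5. The new molecule keeps both carbon rings and the cyano group, and none of their bonds is among those drawn as changing. So C7-S8 forms, O5-H8 forms, S8-H8 breaks, and C7-O6 drops to a single bond. H8 is the atom that changes partner, and C7 ends up with four single bonds: two to ring carbons, one to O6, one to S8.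

Conventions to remember: unless something else is named, barriers are counted from the complex of the two partners and given in electronic energy, in the gas phase, at B3LYP-D3(BJ)/def2-SVP. Also, charges are IAO charges and bond orders are Wiberg bond orders in the IAO basis.

Now along the path. The atoms to watch at the start of the stretch are S8, H8, O5 and C7. Once 2% of the stretch of the path in which the bonds change lies behind, the electronic energy at B3LYP-D3(BJ)/def2-SVP in the gas phase has come to 2.8 kcal/mol above the complex of the two partners; C7-S8 measures 3.10 Å (bond order 0.05), O5-H8 measures 1.60 Å (0.18), S8-H8 measures 1.42 Å (0.79).

Where does the transition state lie? The transition state is reached at 16% of the stretch of the path in which the bonds change. The calculation gives a barrier of 3.9 kcal/mol in electronic energy above the complex of the two partners at B3LYP-D3(BJ)/def2-SVP in the gas phase. Right beside it goes a barrier of 4.7 kcal/mol in electronic energy above the complex of the two partners at ωB97M-V/def2-TZVP//B3LYP-D3(BJ)/def2-SVP in the gas phase.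

How far have the bond changes come there? Judged by how far the bond changes have come at the transition state, 26% on average (under 40% early, over 60% late), the transition state is early; the per cent of the stretch says where it lies on the way, which is another measure. And the two bonds to H8, O5-H8 and S8-H8: how do they stand against each other at that point? O5-H8 and S8-H8 are about equally far along at the transition state.

Do the bonds change together or one after the other? Along the path O5-H8 and S8-H8 change together, and along the path O5-H8 changes before C7-S8. Bond by bond, O5-H8 reaches half of its change at 18% of the stretch of the path in which the bonds change, S8-H8 reaches half of its change at 19% of that stretch and C7-S8 reaches half of its change at 43% of that stretch. The path runs in one stage.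

Next stop: C7 and S8, the pair that makes the new carbon-sulfur bond. Once 97% of the stretch of the path in which the bonds change lies behind, the electronic energy at B3LYP-D3(BJ)/def2-SVP in the gas phase has come to 23.2 kcal/mol below the complex of the two partners; C7-S8 measures 2.02 Å (bond order 0.85), O5-H8 measures 0.99 Å (0.79), S8-H8 measures 2.22 Å (0.09). The point at 97% of that stretch is not the path's end: its energy stands 6.7 kcal/mol above the minimum at the product end of the path. For the whole step, the calculation puts down a -29.9 kcal/mol reaction energy in electronic energy between the minima at the two ends of the path at B3LYP-D3(BJ)/def2-SVP in the gas phase.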